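Student: What becomes of the barrier of `CC(C)[N:2]([CH:3]=[O:5])[CH3:4]>>CC(C)/[N:2]=[CH:3]/[O:5][CH3:4]` from one kind of calculation to another, and what do I allow for on a next step of this sort?

Tutor: C4-O5 has to be made and N2-C4 has to be broken. This step is classed by the bonds that change in it: a carbon-oxygen bond forms, a carbon-nitrogen bond breaks, a carbon-nitrogen single bond becomes a double bond and a carbon-oxygen double bond becomes a single bond; the other members are steps that start from one molecule, taken from two public data sets and computed anew, that share this pattern. The sorting looks at the changing bonds and at which of them share an atom, at nothing beyond in the molecule; the members hold up to 10 non-hydrogen atoms. The reactant, `CC(C)[N:2]([CH3:4])[CH:3]=[O:5]`, is a formamide with three groups on its nitrogen N2: an isopropyl group, attached through its central carbon, the methyl carbon C4, and the formyl carbon C3. C3 bears one hydrogen and a double bond to O5. Neither molecule carries a formal charge, and the step involves this one molecule alone. The methyl group C4 starts on N2 and has to reach O5, an atom two bonds away from N2 through C3. At the saddle point the reacting atoms N2, C3, O5 and C4 form a ring of four atoms. In the product, `[CH3:4][O:5]/[CH:3]=[N:2]/C(C)C`, C4 is the methyl group of a methoxy group on O5, N2-C3 rises to a double bond and C3-O5 drops to a single bond. C3 now bears O5, its hydrogen and the double bond to N2, and N2 bears the isopropyl group and that double bond. Both barriers are electronic energies in the gas phase, counted from the minimum at the reactant end of the path, on geometries from B3LYP-D3(BJ)/def2-SVP. This step's barrier is 73.2 kcal/mol at B3LYP/def2-SVP and 73.9 kcal/mol at B3LYP-D3(BJ)/def2-SVP: it moves by +0.7 kcal/mol. Over 122 steps of the class, computed alike, that change has a median of +0.3 kcal/mol; its middle eight tenths run from -0.5 kcal/mol to +1.0 kcal/mol: this step lies inside that span. A small median move, +0.3 kcal/mol: the allowance is what to mind; what carries over to a next step computed alike is the barrier at B3LYP/def2-SVP plus the class's median, with an allowance of 0.8 kcal/mol, as an estimate of the barrier at B3LYP-D3(BJ)/def2-SVP: in the class itself that held for eight of ten or more of the steps. This step's own barriers, 73.2 kcal/mol at B3LYP/def2-SVP and 73.9 kcal/mol at B3LYP-D3(BJ)/def2-SVP, differ by 0.7 kcal/mol; with the median added the sum reads 73.5 kcal/mol and misses by 0.4 kcal/mol: within the allowance. This step is one of the 122 steps counted.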